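`CC(C)/[CH:5]=[S+:9]/[O-:8].C/[CH:3]=[CH:4]/C(F)(F)F`

An isopropyl group sits on C5, a methyl group on C3 and a trifluoromethyl group on C4 in the reaction as drawn: `CC(C)/[CH:5]=[S+:9]/[O-:8].C/[CH:3]=[CH:4]/C(F)(F)F>>CC(C)[C@H:5]1[S:9][O:8][C@H:4](C(F)(F)F)[C@H:3]1C`. C5 also carries one hydrogen and is double-bonded to S9, and S9 carries O8. The sulfur bears a formal plus charge and the oxygen a formal minus charge. The partner `CC(C)/[CH:5]=[S+:9]/[O-:8]` thus offers a chain of three atoms, C5, S9 and O8, with a carbon at one end and an oxygen at the other. The other partner, `C/[CH:3]=[CH:4]/C(F)(F)F`, offers two atoms, C3 and C4, joined by a double bond, with the methyl and trifluoromethyl groups drawn trans across it. Each of these two carbons carries one hydrogen and one of those groups.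

Which end meets which? The drawing of the product, `CC(C)[C@H:5]1[S:9][O:8][C@H:4](C(F)(F)F)[C@H:3]1C`, settles that. C5 is bonded to C3, the carbon with the methyl group, and O8 is bonded to C4, the carbon with the trifluoromethyl group. Going round the product ring, one meets C5, S9, O8, C4, C3 and then C5 again: five atoms, made up of three carbons, one sulfur and one oxygen. Sulfur and oxygen remain neighbours in that ring, and neither bears a formal charge in the product. Each of the three ring carbons carries one hydrogen and one substituent, and each is drawn as a stereocentre.

Two new bonds form in this step, C5-C3 and O8-C4. C5-S9 drops to a single bond, and C3-C4 drops to a single bond. At the saddle point the reacting atoms form a ring of five atoms, and the arrangement is endo. Endo and exo go by the alkene's methyl group here, and not by its trifluoromethyl group. How high is that saddle point?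

Energies are electronic, at B3LYP-D3(BJ)/def2-SVP; the barrier is counted from the complex of the two partners; each number in a solvent rests on single points at the gas-phase geometries and is set against the gas phase; 0.5 kcal/mol or less counts as about the same. For closing this ring, the calculation finds a barrier of 19.1 kcal/mol in the gas phase. Acetonitrile lowers the barrier by 0.2 kcal/mol in the conductor-like model and lowers it by 0.6 kcal/mol in SMD: the first counts as about the same as in the gas phase. Toluene lowers the barrier by 0.1 kcal/mol in the conductor-like model and leaves it unchanged to the tenth of a kcal/mol in SMD: both count as about the same as in the gas phase. In the conductor-like model the barrier comes out about the same in acetonitrile and in toluene: 0.1 kcal/mol apart. Charges are IAO charges. The labelled atoms are C5, S9 and O8 of the three-atom chain and C3 and C4 of the double bond; as drawn, C5-C3 and O8-C4 form at them, while C5-S9 and C3-C4 drop to a single bond. The labelled atoms bear 0.46 e less charge, whatever its sign, at the transition state than at the reactant end of the path. Take 100 steps computed alike whose labelled atoms bear over 0.10 e less charge, signs aside, at the transition state: acetonitrile in the conductor-like model lowers the barrier in 31 of them, leaves it about the same in 35 and raises it in 34; this step is among the 35 with about the same barrier; in SMD acetonitrile lowers this step's barrier. The def2-SVP basis is too small for the bonds of oxidised sulfur. With the geometries unchanged, a better level, ωB97M-V/def2-TZVP, gives this step a gas-phase barrier of 27.0 kcal/mol.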